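`COCC[CH2:5][C:8](C)(C)[S@:9](C)=[O:1]`

The reacting carbon C8 is quaternary: it carries two methyl groups, the sulfur S9 and the neighbouring carbon C5. S9 is drawn as a stereocentre, with a methyl group and a double bond to the oxygen O1. C5 is a methylene carbon bearing H5, another hydrogen and a two-carbon chain that ends in a methoxy group. The reaction as drawn is `COCC[CH2:5][C:8](C)(C)[S@:9](C)=[O:1]>>COCC[CH:5]=[C:8](C)C.C[S:9][OH:1]`. As drawn, from left to right, this step is a sulfoxide syn elimination. H5 passes from carbon to oxygen: the H5-C5 bond breaks and the H5-O1 bond forms. The C8-S9 bond breaks as well, and this parts the sulfur group from the carbon skeleton. The C5-C8 bond rises to a double bond, the new feature of the alkene `COCC[CH:5]=[C:8](C)C`, where C5 bears one hydrogen and the methoxyethyl chain, and C8 bears its two methyl groups. The other product, `C[S:9][OH:1]`, has S9 joined by a single bond to O1, and O1 now bears the former H5. On geometries from B3LYP-D3(BJ)/def2-SVP throughout: electronic energies in the gas phase, with barriers from the reactant at its lowest located minimum. From B3LYP-D3(BJ)/def2-SVP to ωB97M-V/def2-TZVP this step's barrier goes from 24.0 kcal/mol to 35.8 kcal/mol: by +11.8 kcal/mol. In its class, 121 steps computed alike, the same change comes to +12.1 kcal/mol in the median and to between +10.0 kcal/mol and +14.5 kcal/mol in eight of ten: this step lies inside that span. The barrier at B3LYP-D3(BJ)/def2-SVP with the class's median added came within 2.4 kcal/mol of the barrier at ωB97M-V/def2-TZVP in eight of ten or more of these steps: allow for as much on a next step of the class. Left as it stands, this step's 24.0 kcal/mol at B3LYP-D3(BJ)/def2-SVP lies 11.8 kcal/mol from its barrier at ωB97M-V/def2-TZVP; the class's median added gives a sum of 36.1 kcal/mol, 0.3 kcal/mol away: within the allowance. This step does not belong to the 121 steps counted.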